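In `C/[CH:8]=[CH:7]/[CH:5]=[CH:1]\[C:6](C1CC1)=[C:3]=O>>C[C@@H:8]1[CH:7]=[CH:5][CH:1]=[C:6](C2CC2)[C:3]1=O`, a methyl group and a hydrogen sit on C8, the end carbon of the diene, and a cyclopropyl group sits on C6, the ketene carbon next to C3. C1, C5 and C7 each bear one hydrogen, and C3 bears the ketene oxygen. The methyl group stands trans to C5 across the double bond between C7 and C8, and C6 and C7 stand cis across the double bond between C1 and C5. The reactant is an open-chain ketene: C3 is double-bonded to oxygen and to C6, and C6 is joined to a diene that runs from C1 through C5 and C7 to C8. The two ends of this chain meet as the C3-C8 bond forms. In the same step, C3-C6, C1-C5 and C7-C8 each drop to a single bond, while C6-C1 and C5-C7 each rise to a double bond. The product is a cyclic ketone with a six-membered carbon ring. C3 now carries the ketone oxygen between two ring neighbours, and C8 is a stereocentre bearing the methyl group and one hydrogen. For this reaction's class there is a card (a summary in numbers, counted over reactions of one class), made from 33 reactions that we computed ourselves; as drawn, each is a six-electron ring closure of a dienylketene to a cyclohexa-2,4-dienone; without exception they start from a dienylketene with an (E) methyl group on the diene's end carbon and a group on the ketene's outer carbon. The setting: electronic energy, ωB97M-V/def2-TZVP//B3LYP-D3(BJ)/def2-SVP, the gas phase; a barrier is measured from the minimum at the reactant end of the path. The card's barriers have a median of 8.9 kcal/mol; eight of ten lie between 4.7 kcal/mol and 10.9 kcal/mol. Estimating each member by the median of all the others gives a mean absolute error of 1.6 kcal/mol, and 67% of the members come out within two kcal/mol. Made without this reaction, the estimate is 8.9 kcal/mol. The calculation on this reaction itself puts the barrier at 9.5 kcal/mol. This reaction's barrier falls inside the span of eight of ten of the card's barriers. The estimate missed by 0.6 kcal/mol, too low; that is smaller than the card's mean error of 1.6 kcal/mol. At the saddle point, C3-C8 measures 2.16 Å to 2.32 Å in eight of ten of the card's reactions, 2.23 Å by the card's estimate and 2.23 Å in the calculation.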